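Two new bonds have to be made in `[CH:5]#[N+:4][CH2-:6].C[C:1]#[C:9]c1cccc(F)c1>>C[C:1]1=[C:9](c2cccc(F)c2)[CH2:6][N:4]=[CH:5]1`: C5-C1 and C6-C9, and no bond is broken outright. The step drawn here, read from left to right, is a 1,3-dipolar cycloaddition of a nitrile ylide to an alkyne. The nitrile ylide, `[CH:5]#[N+:4][CH2-:6]`, is a chain of three heavy atoms. C5 at one end carries a single hydrogen and is drawn with a triple bond to the central nitrogen, N4, which bears a formal positive charge. C6 at the other end is a methylene carbon with a formal negative charge, joined to N4 by a bond drawn single. The alkyne, `C[C:1]#[C:9]c1cccc(F)c1`, is internal, with no hydrogen on either of its triply bonded carbons: C1 carries a methyl group, and C9 carries a phenyl ring with a fluorine atom meta to the point of attachment. The labels fix the pairing of the atoms. The hydrogen-bearing end of the ylide, C5, bonds to the methyl-bearing C1, and the methylene end, C6, bonds to the aryl-bearing C9. Each terminal carbon of the ylide thus takes one alkyne carbon, and N4 gains no new partner. C1-C9 drops to a double bond. The carbon-nitrogen triple bond of the ylide appears in the product as a double bond. The product, `C[C:1]1=[C:9](c2cccc(F)c2)[CH2:6][N:4]=[CH:5]1`, is a neutral five-membered ring of C1, C9, C6, N4 and C5, with one ring nitrogen and no formal charges; C6 is its methylene carbon, C5 bears one hydrogen, and the methyl and aryl groups stand on C1 and C9. Counted from the separated molecules; in this class two molecules meet at the saddle point; all at B3LYP-D3(BJ)/def2-SVP, geometries and harmonic frequencies too, as ideal gases at 298.15 K and 1 atm each. The Gibbs free energy of activation is the electronic barrier plus the changes in zero-point energy and thermal enthalpy, plus the entropy term, which is minus the temperature times the change in entropy. 7.7 kcal/mol in electronic energy, 20.6 kcal/mol in free energy: a correction of +12.9 kcal/mol. By itself the entropy term is +12.3 kcal/mol: two molecules that moved freely are one unit at the saddle point, and that motion is now vibration. Over 31 counted reactions of the class: a median of +12.4 kcal/mol, +11.3 kcal/mol to +13.9 kcal/mol for four in five; here it lies inside that range. Adding 12.4 kcal/mol to the electronic barrier of each of these reactions gave the one in free energy to within 1.5 kcal/mol in at least four cases in five: the margin to keep. This reaction's own sum, 20.1 kcal/mol, misses the computed 20.6 kcal/mol by 0.5 kcal/mol: inside the margin.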